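`C[C:7]#[N+:2][S-:5].FC(F)(F)/[N:6]=[CH:1]/c1ccccc1>>C[C:7]1=[N:2][S:5][C@@H:1](c2ccccc2)[N:6]1C(F)(F)F`

`N#CC[C:7]#[N+:2][S-:5].FC(F)(F)/[N:6]=[CH:1]/c1ccccc1>>N#CC[C:7]1=[N:2][S:5][C@H:1](c2ccccc2)[N:6]1C(F)(F)F`

Taken from left to right as drawn, each of the two reactions is a 1,3-dipolar cycloaddition of a nitrile sulfide to an imine.

Both members share the same imine on the left-hand side: N6 carries a trifluoromethyl group, C1 carries a phenyl group and a hydrogen, and a double bond joins N6 to C1. Beside the imine stands the nitrile sulfide of each member, a chain of C7, N2 and S5. A triple bond joins C7 to N2, N2 bears a formal positive charge and S5 a formal negative charge. The right-hand side of each reaction holds one molecule with a five-membered ring. That ring runs through C7, N2, S5, C1 and N6. Two bonds are new there: C7-N6 and S5-C1. No two atoms joined on the left-hand side have lost their connection on the right-hand side. C7-N2, triple on the left, is double on the right. N6-C1 drops to a single bond. The formal charges on N2 and S5 are gone. The one group changed between the members sits on C7: the methyl member has a methyl group there, and the cyanomethyl member has a cyanomethyl group, a methylene carbon bearing a cyano group. On both sides of each reaction this group is bonded directly to C7, an atom whose bonds change. In the cyanomethyl member, the methylene carbon separates the cyano group from C7.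

For both members the reaction energy is taken between the separate, relaxed molecules of the two sides, right-hand side less left-hand side; the same structures, those optimised at B3LYP-D3(BJ)/def2-SVP, are used at both levels; neither the kind of energy nor the medium changes: each number is an electronic reaction energy in the gas phase; lower means more negative or less positive, and a lower member is named only where the two differ by more than 1.0 kcal/mol.

For the reaction energy at B3LYP/def2-SVP the calculation returns -25.0 kcal/mol for the methyl member and -29.2 kcal/mol for the cyanomethyl member; the difference comes to 4.2 kcal/mol, and the lower value belongs to the cyanomethyl member.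

The reaction energies at B3LYP-D3(BJ)/def2-SVP are -35.8 kcal/mol (the methyl member) and -41.1 kcal/mol (the cyanomethyl member): the cyanomethyl member is lower in reaction energy by 5.3 kcal/mol.

On paper, the cyanomethyl member's reaction forwards and the methyl member's backwards add up to an exchange, whose energy is the cyanomethyl member's reaction energy less the methyl member's.

From B3LYP/def2-SVP to B3LYP-D3(BJ)/def2-SVP, -10.8 kcal/mol is the shift of the methyl member's reaction energy and -11.9 kcal/mol that of the cyanomethyl member's; the difference reads -4.2 kcal/mol at B3LYP/def2-SVP and -5.3 kcal/mol at B3LYP-D3(BJ)/def2-SVP and so changes by 1.1 kcal/mol.

In this class, where 71 pairs of 58 reactions are counted, the median shift of a reaction energy is 9.8 kcal/mol in size, the median change of a difference 1.6 kcal/mol; eight in ten differences change by 2.1 kcal/mol or less; a lower member can be named at B3LYP/def2-SVP in 50 pairs: at B3LYP-D3(BJ)/def2-SVP the same member is lower in 41, the other in 2, and the call is too close in 7; the pairs counted for the class include this pair.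

In the case of one more pair from this class, no correction is applied: the difference at B3LYP/def2-SVP is taken over at B3LYP-D3(BJ)/def2-SVP, and eight times out of ten that misses by 2.1 kcal/mol or less; in 41 of the 50 ranked pairs the lower member stays the same; a difference changes by 1.6 kcal/mol in the median, a reaction energy on its own shifts by 9.8 kcal/mol: at least twice as much; the accuracy of either level is not what these counts test.

This pair's own difference changes by 1.1 kcal/mol between the two settings, within the rule's 2.1 kcal/mol; the cyanomethyl member stays the lower member, at B3LYP/def2-SVP and at B3LYP-D3(BJ)/def2-SVP.

How often such an estimate holds was counted on some computed cases of the class; for further cases it may hold less often.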